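`CC(C)(C)[C:6]1=[CH:9][C@H:2]2O[C@@H:3]1[CH:7]=[CH:8]2`

C2-C9 and C3-C6 are the two bonds that have to break, in the reaction as drawn: `CC(C)(C)[C:6]1=[CH:9][C@H:2]2O[C@@H:3]1[CH:7]=[CH:8]2>>CC(C)(C)[C:6]#[CH:9].o1[cH:2][cH:8][cH:7][cH:3]1`.

As drawn, from left to right, this step is a retro-Diels-Alder loss of an alkyne from a 7-oxanorbornadiene to a furan.

What is the reactant? `CC(C)(C)[C:6]1=[CH:9][C@@H:2]2[CH:8]=[CH:7][C@H:3]1O2` is a bicyclic molecule of six ring carbons and one oxygen. Its bridgehead carbons C2 and C3 are linked three ways: through the oxygen atom, through the double bond C6-C9 and through the double bond C8-C7.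

What sits on the reacting atoms? C2, C3 and C9 each carry one hydrogen. C6 carries a tert-butyl group and no hydrogen.

What stands on the product side? `[CH:9]#[C:6]C(C)(C)C` is tert-butylacetylene, a terminal alkyne whose hydrogen is on C9 and whose tert-butyl group is on C6. `[cH:7]1[cH:8][cH:2]o[cH:3]1` is furan, a five-membered ring of four carbons and one oxygen. Its carbons run C2, C8, C7, C3 round the ring.

Which bonds are new? Neither product holds a bond between two atoms that are unbonded in the reactant. The change lies in bonds already present. C6-C9 is double in the reactant and triple in the alkyne. With furan drawn in alternating bonds, C2-C8 rises to a double bond, C7-C3 rises to a double bond, and C8-C7 drops to a single bond.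

The energies are electronic, in the gas phase; by reaction energy is meant the difference between the separate, relaxed molecules of the two sides; one set of geometries, optimised at B3LYP-D3(BJ)/def2-SVP, serves both levels.

From B3LYP-D3(BJ)/def2-SVP to B3LYP-D3(BJ)/def2-TZVP this step's reaction energy goes from 11.5 kcal/mol to 6.4 kcal/mol; that is a shift of -5.1 kcal/mol.

Over 242 counted steps of this class, shifts run from -6.1 kcal/mol to -3.8 kcal/mol in eight cases of ten, with a median of -4.5 kcal/mol; this step is among those counted and lies inside that span.

For a further step of this class, take 4.5 kcal/mol off the value at B3LYP-D3(BJ)/def2-SVP, and the result estimates that step's reaction energy at B3LYP-D3(BJ)/def2-TZVP; 1.6 kcal/mol is the margin, that span's farthest reach from its median; such a margin covers the move from one level to the other and says nothing of the error left at the second.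

For this step the rule yields 11.5 kcal/mol less 4.5 kcal/mol, that is 7.0 kcal/mol; the calculation at B3LYP-D3(BJ)/def2-TZVP has 6.4 kcal/mol, 0.6 kcal/mol away, inside the margin. B3LYP-D3(BJ)/def2-TZVP puts this step's reaction energy too low: on the same geometries ωB97M-V/def2-TZVP gives +13.6 kcal/mol.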